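The bonds that have to be made and changed go by the atom labels of this drawing: `C[C:6]([CH:1]=[CH2:7])=[CH2:5].C[C:2](c1ccccc1)=[S:8]>>C[C:6]1=[CH:1][CH2:7][S:8][C@@:2](C)(c2ccccc2)[CH2:5]1`. As drawn, from left to right, this step is a hetero-Diels-Alder reaction of a diene with a thiocarbonyl compound. The diene is `[CH2:7]=[CH:1][C:6](=[CH2:5])C`, a chain of four carbons running C5, C6, C1, C7, with a methyl group on C6 and with C5 and C7 as its two methylene ends. The thiocarbonyl compound is `C[C:2](=[S:8])c1ccccc1`; its carbon, C2, carries a methyl group and a phenyl ring and is double-bonded to the sulfur, S8. C5-C2 forms between one methylene end and the thiocarbonyl carbon. C7-S8 forms between the other methylene end and the sulfur. C2-S8 drops to a single bond. C5-C6 drops to a single bond, C1-C7 drops to a single bond, and C6-C1 rises to a double bond. The product `C[C:6]1=[CH:1][CH2:7][S:8][C@@:2](C)(c2ccccc2)[CH2:5]1` has a new six-membered ring with one sulfur in it: S8 links C7 and C2, and C2 now bears the methyl group, the phenyl ring, C5 and S8 as a stereocentre.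

The geometries come from B3LYP-D3(BJ)/def2-SVP; the barriers, electronic energies in the gas phase, count from the separated molecules. The path computed for this step runs through the exo saddle point, though the endo one is lower in energy. At M06-2X/def2-TZVP this step's barrier is 13.0 kcal/mol, at ωB97M-V/def2-TZVP 13.7 kcal/mol: a move by +0.7 kcal/mol. Its class, 148 steps computed alike, has a median of +0.6 kcal/mol for that change, with eight of ten from -0.5 kcal/mol to +1.2 kcal/mol: this step lies inside that span. In size the class's median move, +0.6 kcal/mol, stays under the allowance, so the allowance matters more; the ωB97M-V/def2-TZVP barrier of a next step computed alike is estimated from its M06-2X/def2-TZVP barrier by adding the class's median, and 1.1 kcal/mol is the allowance: no fewer than eight of ten counted steps lay within the allowance. Left as they are, this step's two barriers are 0.7 kcal/mol apart; once the median is added the distance is 0.1 kcal/mol (the sum: 13.6 kcal/mol): within the allowance. This step belongs to the 148 steps counted.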